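Which bonds have to be made and broken in `C/[CH:3]=[CH:6]\N[C:1](N)(O)[CH:4]=O>>C[CH:3]([CH:4]=O)[CH:6]1N[C:1]1(N)O`, and how high is the barrier of this step? The class of this step gathers steps that start from one molecule, drawn from a public data set and recomputed at one level, in each of which, as here, two carbon-carbon bonds form, a carbon-carbon bond breaks and a carbon-carbon double bond becomes a single bond. The class takes in which changing bonds share an atom and leaves out all else in a structure; in size the members go up to 10 non-hydrogen atoms. C1-C6 and C4-C3 have to be made and C1-C4 has to be broken, while C6-C3 drops to a single bond. The reactant is one open chain. At one end a methyl group stands on C3, and C3 is joined by a double bond to C6, each of these two carbons bearing one hydrogen. C6 also bears a nitrogen with one hydrogen, and that nitrogen links C6 to C1, a carbon with no hydrogen that bears an amino group, a hydroxyl group and C4. C4 is the carbon of a formyl group, joined to its oxygen by a double bond and bearing one hydrogen. At the saddle point the reacting atoms C1, C3, C4 and C6 form a ring of four atoms. The product holds a new three-membered ring of C1, C6 and the nitrogen, with the amino and hydroxyl groups on C1. C3 now bears the formyl group and the methyl group, and it hangs on the ring at C6. The two barriers are taken from the minimum at the reactant end of the path; one level serves throughout, B3LYP-D3(BJ)/def2-SVP in the gas phase, for geometries and harmonic frequencies too; in this class one molecule passes through the saddle point. Vibrations keep half a quantum each even at absolute zero: the zero-point energy; its change on the way to the saddle point goes into the barrier. This step's barrier goes from 69.7 kcal/mol in electronic energy to 69.2 kcal/mol with zero-point energy: by -0.5 kcal/mol. The class is counted over 257 steps: their median correction is -2.0 kcal/mol, and four in five of them fall between -3.1 kcal/mol and -1.3 kcal/mol; the step told here lies over that range. With 2.0 kcal/mol taken off, the electronic barrier met the barrier with zero-point energy within 1.1 kcal/mol in at least four of five counted steps; the same serves for a further step of the class. Here: 67.7 kcal/mol with the median correction, 69.2 kcal/mol by the calculation: 1.5 kcal/mol apart, outside the margin.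

How often such an estimate holds was counted on some computed cases of the class; for further cases it may hold less often.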